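The reaction as drawn, `C1COC(/[CH:1]=[CH:3]/[CH:8]=[CH:5]/COC[CH:9]=[CH2:2])O1>>C1COC([C@@H:1]2[CH2:2][C@@H:9]3COC[C@@H:5]3[CH:8]=[CH:3]2)O1`, starts from an open chain in which C1 carries a dioxolane ring: the carbon bonded to C1 is the acetal carbon between the two ring oxygens. C1 is double-bonded to C3, C3 is singly bonded to C8, and C8 is double-bonded to C5, so these four carbons are a conjugated diene, with both double bonds trans as drawn. At the other end of the diene, C5 carries a methylene group, joined through an ether oxygen to a second methylene group on C9. C9 is double-bonded to C2, a terminal methylene carbon, so the chain ends in an alkene with no substituent beyond the tether. Diene and alkene therefore belong to one molecule, linked by a tether of three atoms: carbon, oxygen, carbon. The diene ends are C1 and C5, the alkene carbons are C2 and C9, and the product shows how they pair: C5 is bonded to C9 and C1 to C2. This is an intramolecular Diels-Alder cycloaddition, and two bonds form in the step. Joining C5 to C9 closes a five-membered ring that contains the tether, an ether ring made of C5, C9, the two methylene carbons and the oxygen. Joining C1 to C2 completes a six-membered carbocycle made of C1, C2, C9, C5, C8 and C3. The two rings share the C5-C9 bond, so the product is a fused bicycle. The one double bond of the six-membered ring lies between C3 and C8, the former inner single bond of the diene. The alkene carbons C9 and C2 are saturated in the product, with C2 as a ring methylene. C1, C5 and C9 are stereocentres in the product as drawn, and the acetal on C1 keeps all its bonds. At the saddle point of this step the shape is cis.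

No structure was relaxed in a solvent: each number there rests on single points at the gas-phase geometries and is set against the gas phase; energies are electronic, at B3LYP-D3(BJ)/def2-SVP, the barrier counted from the minimum at the reactant end of the path; 0.5 kcal/mol or less counts as about the same. The calculation gives a barrier of 15.7 kcal/mol in the gas phase for this cycloaddition. With the conductor-like model, acetonitrile raises the barrier by 0.1 kcal/mol; toluene leaves it unchanged to the tenth of a kcal/mol: both count as about the same as in the gas phase. With SMD, acetonitrile raises the barrier by 0.2 kcal/mol; toluene raises it by 0.2 kcal/mol: both count as about the same as in the gas phase. For each solvent the two continuum models, the conductor-like one and SMD, give barriers within 0.5 kcal/mol of each other. Charges are IAO charges. The labelled atoms are the four diene carbons C1, C3, C8 and C5 and the two alkene carbons C9 and C2; at them C5-C9 and C1-C2 form, C8-C3 rises to a double bond, and C5-C8, C3-C1 and C9-C2 each drop to a single bond. The labelled atoms bear about as much charge, whatever its sign, at the transition state as at the reactant end of the path. Take 100 steps computed alike whose labelled atoms bear about as much charge, signs aside, at the transition state: acetonitrile in the conductor-like model lowers the barrier in 46 of them, leaves it about the same in 36 and raises it in 18; this step is among the 36 with about the same barrier; in SMD acetonitrile leaves this step's barrier about the same.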